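`F[Si:4](F)(F)[CH2:9]/[CH:8]=[CH:5]/C1CCCC1`

Notes to self on this step.

Si4-C5 has to form and Si4-C9 has to break in `F[Si:4](F)(F)[CH2:9]/[CH:8]=[CH:5]/C1CCCC1>>F[Si:4](F)(F)[C@H:5](C1CCCC1)[CH:8]=[CH2:9]`. As drawn, from left to right, this step is a 1,3-silyl shift of an allylsilane.

Reading the two sides atom by atom. On the left, Si4 sits on C9, a methylene carbon joined to C8, and C8 is double-bonded to C5. On the right, Si4 sits on C5, and the double bond lies between C8 and C9, with C9 as a terminal methylene. So C9-C8 rises to a double bond and C8-C5 drops to a single bond in the same step. Bookkeeping per atom: C9 gives up Si4 and takes on the double bond to C8; C5 gives up its double bond to C8 and takes on Si4; C8 keeps both of its carbon neighbours. No hydrogen moves: C9 has two on both sides, C5 and C8 have one each. The three fluorines stay on Si4 throughout.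

The substituent is a saturated ring of five carbons, and the drawing leaves that ring untouched. C5 carries it on both sides. On the right, C5 holds four different groups: Si4, C8, the ring and a hydrogen. The right side is drawn with a defined configuration at that centre.

Two conventions to keep in mind for the numbers. Unless something else is named, an energy here is an electronic energy at B3LYP-D3(BJ)/def2-SVP in the gas phase, and a barrier is counted from the minimum at the reactant end of the path. The bond orders are of Wiberg's kind, in the IAO basis.

The atoms to look at here are Si4, C5 and C9. The point at 3% of the stretch of the path in which the bonds change has an electronic energy at B3LYP-D3(BJ)/def2-SVP in the gas phase of 24.3 kcal/mol above the minimum at the reactant end of the path, with 2.69 Å for Si4-C5 (bond order 0.07), 1.86 Å for Si4-C9 (0.79).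

Now the saddle point on the way from C9 to C5. Where does the transition state lie? 54% of the stretch of the path in which the bonds change lies before the transition state. Judged by how far the bond changes have come at the transition state, 50% on average (under 40% early, over 60% late), the transition state is central; the per cent of the stretch says where it lies on the way, which is another measure. The path runs in one stage.

How high is the barrier for this shift of Si4? The calculation gives a barrier of 45.8 kcal/mol above the minimum at the reactant end of the path, in electronic energy at B3LYP-D3(BJ)/def2-SVP in the gas phase. Beside it stands a barrier of 46.6 kcal/mol above the minimum at the reactant end of the path, in electronic energy at ωB97M-V/def2-TZVP//B3LYP-D3(BJ)/def2-SVP in the gas phase.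

For Si4-C5 and Si4-C9 on the other side of the saddle point, the point at 99% of the stretch of the path in which the bonds change has an electronic energy at B3LYP-D3(BJ)/def2-SVP in the gas phase of 21.4 kcal/mol above the minimum at the reactant end of the path, with 1.88 Å for Si4-C5 (bond order 0.78), 2.72 Å for Si4-C9 (0.07).

The path goes on beyond the point at 99% of that stretch: the energy there is still 19.5 kcal/mol above the minimum at the product end of the path. Then comes a reaction energy between the minima at the two ends of the path, in electronic energy at B3LYP-D3(BJ)/def2-SVP in the gas phase that comes to 1.9 kcal/mol.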